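`COC(OC)[C:1]([C-:2](C(F)(F)F)[N+:4](C)=[CH2:7])=[O:9]`

What stays the same in both reactions: the frame of atoms that closes a ring. C2 carries the trifluoromethyl group and a formal negative charge. N4 carries a methyl group and a formal positive charge, and it is double-bonded to the methylene end C7. C2 is also bonded to the carbonyl carbon C1, and O9 is the carbonyl oxygen. The dimethoxymethyl reaction as drawn: `COC(OC)[C:1]([C-:2](C(F)(F)F)[N+:4](C)=[CH2:7])=[O:9]>>COC(OC)[C:1]1=[C:2](C(F)(F)F)[N:4](C)[CH2:7][O:9]1`. O9 reaches over to C7, so a ring closes. In the same step C1-O9 drops to a single bond, C2-C1 rises to a double bond and N4-C7 drops to a single bond. The product, `COC(OC)C1=C(C(F)(F)F)N(C)CO1`, has a five-membered ring and no formal charges.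

The one change is the group on C1: dimethoxymethyl in one member, propyl in the other, as in `[CH2:7]=[N+:4](C)[C-:2]([C:1](=[O:9])CCC)C(F)(F)F`. C1 is a ring atom of the product and is directly bonded to O9, one end of the new bond C7-O9. What does swapping that group do to the barrier? And what happens at each transition state?

A note for later: the setting, unless another is named: electronic energy, ωB97M-V/def2-TZVP//B3LYP-D3(BJ)/def2-SVP, the gas phase, with a barrier measured from the reactant at its lowest located minimum. In the calculation, going from the propyl member to the dimethoxymethyl member raises the barrier in electronic energy above the reactant at its lowest located minimum at ωB97M-V/def2-TZVP//B3LYP-D3(BJ)/def2-SVP in the gas phase by 1.2 kcal/mol, from 1.3 kcal/mol to 2.5 kcal/mol.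

Now the two transition states. For what comes next, bond orders are Wiberg bond orders in the IAO basis, at B3LYP-D3(BJ)/def2-SVP. The bond to ask about is C7-O9, the one bond that forms, with O9 right beside the changed group. How far has it come in each member? Side by side, the share of its change in bond order that C7-O9 has made at the transition state of the propyl member, 30%, and that at the transition state of the dimethoxymethyl member, 34%, are about the same. As for the place on the path, the transition state is early in both members.

Where does each step end, once the ring is closed? Here the reaction energy in electronic energy between the reactant and the product, each at its lowest located minimum at ωB97M-V/def2-TZVP//B3LYP-D3(BJ)/def2-SVP in the gas phase for the propyl member, -17.5 kcal/mol, is lower than that for the dimethoxymethyl member, -14.9 kcal/mol.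

One last look at the pair's barriers: the barrier in electronic energy above the reactant at its lowest located minimum at B3LYP-D3(BJ)/def2-SVP in the gas phase for the propyl member, 3.5 kcal/mol, is lower than that for the dimethoxymethyl member, 5.2 kcal/mol.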